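Let us begin with what the forecaster has in hand: the structures, the bonds that change, the level and the medium. It has no number from the calculation. We put the step on the board: `O=c1[nH]c2cc(Cl)c(-n3ccc([CH:3]=[O:6])c3)cc2c(=O)n1O.C/[CH:9]=[CH:8]\[N:5]1CCC[C@H]1[C:1](=O)[OH:7]>>C[C@H:9]([C@@H:3](c1ccn(-c2cc3c(=O)n(O)c(=O)[nH]c3cc2Cl)c1)[OH:6])/[CH:8]=[N+:5]1\CCC[C@H]1[C:1](=O)[O-:7]`. Read left to right, the step is an addition of a proline enamine to an aldehyde.

We read the drawing together. C8 and C9 carry the carbon-carbon double bond of the enamine, with N5 on C8 and a methyl group on C9. C3 and O6 are the aldehyde, and H7 sits on O7 of the acid. Two bonds form, C3-C9 and O6-H7, and H7-O7 breaks. C8-C9 drops to a single bond, N5-C8 rises to a double bond, and O6-C3 drops to a single bond. In the product, N5 bears a positive charge and O7 a negative one.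

The forecaster pictured the acid delivering H7 to O6 in one cyclic event. It reasoned that the ring nitrogen of the pyrrole would donate density into the carbonyl and lower its electrophilicity. It thought the chlorinated ring system on that nitrogen would offset this only partly. The forecaster expected a less reactive aldehyde, and it expected this to raise the barrier. It reasoned that this should also shift the transition state later. The forecaster judged the acid activation strong and the product not especially stable, and from this it concluded on a single figure for the barrier. It expected the forming C3-C9 bond to be fairly short for an addition transition state. It argued that a bare alkoxide beside an iminium would not be viable. The acid should therefore protonate the developing alkoxide as C3-C9 formed, and the forecaster expected H7-O7 to be clearly stretched.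

Now we turn to the calculation. OrbMol v2, a neural network potential, gave the geometries and energies. The scale is gas-phase free energy (298 K, 1 atm, low modes after Grimme), and a barrier counts from the complex of the two partners, save where noted.

How high is the saddle point? For this step the calculation gives a barrier that comes to 15.8 kcal/mol. The blind forecast of 16.0 kcal/mol for the barrier proved 0.2 kcal/mol too high. Beside it we write a 6.8 kcal/mol reaction energy between the minima at the two ends of the path. Only one starting conformer was followed.

Now we look at the new carbon-carbon bond. The optimised product has a C3-C9 distance of 1.58 Å at the product end of the path, and the saddle point shows a C3-C9 distance of 1.91 Å at the transition state. The forecast of 1.90 Å for C3-C9 proved 0.01 Å too short.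

We want the bonds around it as well. Bond orders are Wiberg's, from GFN2-xTB. Across the enamine carbons and N5, the saddle point has a bond order of 0.47 for C3-C9 at the transition state, a bond order of 1.31 for C8-C9 and a bond order of 1.45 for N5-C8. At the two oxygens that exchange H7, we note a bond order of 1.33 for O6-C3 and a bond order of 1.30 for O7-C1. For the proton itself, the computed structure has a bond order of 0.34 for O6-H7 and a bond order of 0.49 for H7-O7.

What are the distances around H7? On the side of O6, the product has an O6-H7 distance of 0.99 Å at the product end of the path, and the saddle point has an O6-H7 distance of 1.28 Å at the transition state. On the side of the acid, the reactant has an H7-O7 distance of 0.98 Å at the reactant end of the path, and the saddle point has an H7-O7 distance of 1.14 Å at the transition state. The forecast of 1.30 Å for H7-O7 proved 0.16 Å too long. The potential was fitted to reproduce ωB97M-V/def2-TZVPD. The energy of the saddle point was lowered by three tenths of a kcal/mol, a correction fitted to DFT on steps of this kind.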